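The groups at the reacting atoms can be read straight off the drawing: `[CH:4]#[N+:5][CH2-:3].Brc1ccc(C[C:7]#[CH:1])cc1>>Brc1ccc(C[C:7]2=[CH:1][CH2:3][N:5]=[CH:4]2)cc1`. The step drawn here, read from left to right, is a 1,3-dipolar cycloaddition of a nitrile ylide to an alkyne. The nitrile ylide `[CH:4]#[N+:5][CH2-:3]` is a chain of three heavy atoms, C4, N5 and C3, with nothing but hydrogen on its carbons: C4 bears one hydrogen, and C3 is a methylene end with two. N5 carries the formal positive charge and C3 the formal negative charge. The partner `[CH:1]#[C:7]Cc1ccc(Br)cc1` is a terminal alkyne. Its end carbon, C1, bears one hydrogen, and its inner carbon, C7, bears a methylene group that links it to a benzene ring with a bromine para to that link. On the product side the two molecules are one, `Brc1ccc(C[C:7]2=[CH:1][CH2:3][N:5]=[CH:4]2)cc1`. Two bonds are new in it. C4-C7 forms, joining the ylide's one-hydrogen carbon to the alkyne carbon that bears the side chain. C3-C1 forms, joining the methylene end to the alkyne's terminal carbon. C7-C1, drawn triple on the left, is drawn double on the right, and the ylide's carbon-nitrogen triple bond is likewise drawn double in the product. The product holds a new five-membered ring with one nitrogen in it. The formal charges on N5 and C3 are gone from the drawing. Geometries, harmonic frequencies and energies are all computed at B3LYP-D3(BJ)/def2-SVP in the gas phase; the two reaction energies told here are taken between the separate, relaxed molecules of the two sides, as the product side's energy less the reactant side's; the class is one in which two molecules become one; 298.15 K, every species an ideal gas at 1 atm. The correction of this step is +18.8 kcal/mol: its reaction energy is -92.9 kcal/mol in electronic energy and -74.1 kcal/mol in free energy. By itself the entropy term is +14.1 kcal/mol: of two molecules' translation and rotation only one molecule's is left in the product; beside the entropy term stands +4.7 kcal/mol of zero-point energy and thermal enthalpy. Taking every class together, over 22,021 computed steps in which two molecules become one, none larger than 28 non-hydrogen atoms, around a median of +18.1 kcal/mol, four in five of the corrections lie from +16.1 kcal/mol to +19.7 kcal/mol; for a step whose class is not counted, that gives: electronic reaction energy plus 18.1 kcal/mol, margin 2.0 kcal/mol. That count is mostly of cycloadditions, though, and a whole class of any kind can lie outside its margin, often at about 15 kcal/mol. Set apart as this class, 296 counted steps show a median correction of +19.5 kcal/mol, with +18.7 kcal/mol to +20.5 kcal/mol for four in five; this step lies inside that range. With the class known, add 19.5 kcal/mol to a further step's electronic reaction energy to get the one in free energy, with a margin of 1.0 kcal/mol, as far as that range reaches from the median; it is the correction's spread that the margin measures: how accurate the reaction energy is at this level is another matter. On this step the coarser rule gives -74.8 kcal/mol against -74.1 kcal/mol computed: 0.7 kcal/mol apart, inside the coarser rule's margin of 2.0 kcal/mol. The class's rule on this step: -92.9 kcal/mol plus 19.5 kcal/mol gives -73.4 kcal/mol, 0.7 kcal/mol from the computed -74.1 kcal/mol, inside the class's margin of 1.0 kcal/mol; here the two rules come equally near.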